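`COC(=O)[C:3]1=[CH:4][CH:9]=[CH:6]C1.c1coc(C[CH:5]=[O:1])n1`

I start with the drawing. The methoxycarbonyl group sits on C3 of `COC(=O)[C:3]1=[CH:4][CH:9]=[CH:6]C1`, a ring of five carbons. The chloro member carries chlorine on that same carbon: `Cl[C:3]1=[CH:4][CH:9]=[CH:6]C1`. The partner in both is the aldehyde `c1coc(C[CH:5]=[O:1])n1`. That is the one change.

Now the reaction as drawn: `COC(=O)[C:3]1=[CH:4][CH:9]=[CH:6]C1.c1coc(C[CH:5]=[O:1])n1>>COC(=O)[C@:3]12C[C@H:6]([CH:9]=[CH:4]1)[O:1][C@H:5]2Cc1ncco1`. The ends of the diene are C3 and C6. Two bonds form: C3-C5 and C6-O1. C4-C9 rises to a double bond. C3-C4, C9-C6 and C5-O1 each drop to a single bond. I commit to this placing: the varied group stands directly on an atom that receives a new bond.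

What would one expect from the structures? The forecaster reasoned that C3 should push electron density onto the carbonyl carbon C5. It reasoned that chlorine would leave that push largely intact. The forecaster expected the ester group to pull electron density out of the diene and make C3 a poorer nucleophile. It concluded that the chloro diene should reach its transition state more easily. It expected a definite gap between the two barriers and committed to a figure.

Unless something else is named, barriers are counted from the separated molecules and given in electronic energy, in the gas phase, at ωB97M-V/def2-TZVP//B3LYP-D3(BJ)/def2-SVP. Each member's transition state is the exo one; the endo paths are not compared here. On the order of the two barriers: the blind forecast that the chloro member would have the lower barrier does not hold: the barrier in electronic energy above the separated molecules at ωB97M-V/def2-TZVP//B3LYP-D3(BJ)/def2-SVP in the gas phase for the chloro member, 20.6 kcal/mol, is higher than that for the methoxycarbonyl member, 19.0 kcal/mol. The blind forecast of 3.0 kcal/mol for the gap by which the chloro member would lie below the other, both barriers taken in electronic energy above the separated molecules at ωB97M-V/def2-TZVP//B3LYP-D3(BJ)/def2-SVP in the gas phase, came out 4.6 kcal/mol too large. In the calculation, the barrier in electronic energy above the separated molecules at ωB97M-V/def2-TZVP//B3LYP-D3(BJ)/def2-SVP in the gas phase of the chloro member lies 1.6 kcal/mol above that of the methoxycarbonyl member. A second reading comes from the method behind the geometries: the barrier in electronic energy above the separated molecules at B3LYP-D3(BJ)/def2-SVP in the gas phase for the methoxycarbonyl member, 15.0 kcal/mol, and that for the chloro member, 15.2 kcal/mol, are about the same.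

Now each transition state. The bond at the changed carbon is C3-C5, and I take it now. The methoxycarbonyl member shows C3-C5 at 2.04 Å at the transition state of the methoxycarbonyl member, and the chloro member shows C3-C5 at 2.01 Å at the transition state of the chloro member.

Next comes the other new bond, at the other end of the diene. The optimised structures have C6-O1 at the transition state of the chloro member, 2.03 Å, is longer than that bond at the transition state of the methoxycarbonyl member, 1.95 Å.

How far has each bond come? Bond orders are Wiberg bond orders in the IAO basis, at B3LYP-D3(BJ)/def2-SVP. In these two structures, the two members are about the same in the share of its change in bond order that C3-C5 has made and the share of its change in bond order that C6-O1 has made, all at the transition state. Where does each saddle point sit on the path? The transition state is central in both members.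

Now the end of the step. The calculation finds that the reaction energy in electronic energy between the separate, relaxed molecules of the two sides at ωB97M-V/def2-TZVP//B3LYP-D3(BJ)/def2-SVP in the gas phase for the chloro member, -13.7 kcal/mol, is lower than that for the methoxycarbonyl member, -11.7 kcal/mol.

Does the C6-O1 distance at the transition state go along with the barrier here?

In this pair the lower barrier in electronic energy above the separated molecules at ωB97M-V/def2-TZVP//B3LYP-D3(BJ)/def2-SVP in the gas phase goes with the shorter C6-O1 distance at the transition state.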